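How far along its path does the saddle point of this step lie, and where does that place the step among others of its class?

At the reactant end of the path, before any bond has started to change, the sultine stands on the left of this reaction: `O=[S@:8]1[CH2:6][C:1](c2ncco2)=[CH:3][CH2:7][O:4]1>>O=[S:8]=[O:4].c1coc([C:1](=[CH2:6])[CH:3]=[CH2:7])n1`. As drawn, from left to right, this step is a retro-hetero-Diels-Alder loss of sulfur dioxide from a sultine to a diene.

Going round the ring of the sultine from sulfur, the atoms are S8, C6, C1, C3, C7 and O4, and O4 closes back onto S8. Beside C6 and O4, S8 carries an unlabelled oxygen through a double bond, and the drawing fixes the configuration at this sulfur. C6 is a methylene group between S8 and C1. C7 is a methylene group between C3 and O4. C1 and C3 share the one carbon-carbon double bond of this ring. C3 carries a hydrogen. C1 carries the one substituent on the ring carbons, an oxazole ring joined through its carbon between nitrogen and oxygen. As drawn, the oxazole ring therefore sits on an alkene carbon directly bonded to C6, while the neighbours of C7 are C3 and O4.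

On the right of the arrow stand two molecules, sulfur dioxide and the diene. Two bonds break between the drawings: C6-S8 and C7-O4. Both lie in the ring of the sultine, so the ring opens at two places and one molecule becomes two. No bond forms between atoms that were apart in the sultine. The sulfur fragment keeps S8, O4 and the unlabelled oxygen, and in it O4-S8 rises to a double bond. In the carbon fragment, C6-C1 rises to a double bond and C3-C7 rises to a double bond, while C1-C3 drops to a single bond. The diene is thus the chain C6, C1, C3, C7, with a methylene group at each end. The oxazole ring remains on C1, one of the two inner carbons of that chain, and the hydrogen remains on C3, the other.

At B3LYP-D3(BJ)/def2-SVP in the gas phase: electronic energies, counted from the minimum at the reactant end of the path; a bond's progress is the share made of its change in Wiberg bond order between the path's two ends. 20.9 kcal/mol up to the saddle point, +9.7 kcal/mol from end to end of the path. At the saddle point C6-S8 measures 2.21 Å (bond order 0.45) and C7-O4 measures 2.00 Å (bond order 0.38). On the mean the two breaking bonds have come 56% of their way at the saddle point; the 276 steps of its class computed alike show a median of 55%, eight of ten between 53% and 57%: this step lies at the upper edge of that span, within a point of its end. These steps split at their median reaction energy, +7.3 kcal/mol: the less uphill half has its saddle points at a median of 54%, the other half at 56%: in this class the bonds have come less far at the saddle points of the less uphill steps; this step is of the more uphill half. Beside two other classes computed alike, from the most downhill on, each with its median reaction energy and the median of how far the bonds have come at its saddle points: 47 steps of the kind an oxidation of a sulfoxide to a sulfone by a peracid: -64.1 kcal/mol, 24%; 66 steps of the kind a 1,3-dipolar cycloaddition of a nitrile sulfide to a carbonyl group: -23.5 kcal/mol, 32%; this step's own class, 276 steps: +7.3 kcal/mol, 55%. Eight of ten or more of the steps of this step's class keep within 2 points of its median; allow for as much on a next step of the class; less far the less uphill that next step is. At the more reliable ωB97M-V/def2-TZVP the median reaction energy for the oxidation of a sulfoxide to a sulfone by a peracid would be about -78 kcal/mol in place of -64.1 kcal/mol. At ωB97M-V/def2-TZVP the median reaction energy for the 1,3-dipolar cycloaddition of a nitrile sulfide to a carbonyl group would be about -36 kcal/mol in place of -23.5 kcal/mol.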